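`N[c:4]1[cH:9][n:2][nH][c:1]1N`

Two amino groups sit on adjacent ring carbons, one on C1 and one on C4, and the reaction as drawn is `N[c:4]1[cH:9][n:2][nH][c:1]1N>>N[C:4]1=[CH:9][N:2]2N[C:1]21N`. Sorted by what happens to the bonds, this step stands with steps that start from one molecule, from two public data sets, recomputed at one level, in which likewise a carbon-nitrogen bond forms, an aromatic carbon-carbon bond becomes a double bond, an aromatic carbon-carbon bond becomes a single bond, two aromatic carbon-nitrogen bonds become single bonds and an aromatic nitrogen-nitrogen bond becomes a single bond. The class takes in which changing bonds share an atom and leaves out all else in a structure; in size the members go up to 10 non-hydrogen atoms.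

The reactant is a neutral diaminopyrazole, a five-membered aromatic ring with no formal charges drawn. Its ring runs through C1, C4, C9, N2 and an unlabelled nitrogen that bears a hydrogen and is bonded to both C1 and N2. C1 carries one amino group and C4 the other, C9 carries a hydrogen, and N2 carries no hydrogen. C1 and N2 have no bond between them in the reactant: the hydrogen-bearing nitrogen links them on one side, C4 and C9 on the other. No second molecule takes part. In this step, C1-N2 forms across the ring. C1-C4 drops to a single bond, C4-C9 rises to a double bond, and C9-N2 drops to a single bond. The product is bicyclic: a three-membered ring of C1, N2 and the hydrogen-bearing nitrogen shares the new bond with a four-membered ring of C1, C4, C9 and N2. C1 now bears four single bonds, to C4, N2, its amino group and the hydrogen-bearing nitrogen. N2 now bears three single bonds, all within the rings.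

Both barriers count from the minimum at the reactant end of the path, at B3LYP-D3(BJ)/def2-SVP in the gas phase, with geometries and harmonic frequencies of that level; in this class one molecule passes through the saddle point. No vibration is ever at rest; what all of them keep at absolute zero is the zero-point energy, and its change enters the barrier. This step's barrier is 94.6 kcal/mol in electronic energy and 91.8 kcal/mol with zero-point energy: a correction of -2.8 kcal/mol. 54 of this class's steps give a median correction of -2.9 kcal/mol; their middle four fifths span -3.4 kcal/mol to -2.2 kcal/mol; the step told here lies inside that range. A margin of 0.7 kcal/mol around the electronic barrier less 2.9 kcal/mol took in at least four in five of these steps: keep it for a further step. 94.6 kcal/mol less 2.9 kcal/mol leaves 91.7 kcal/mol; computed: 91.8 kcal/mol; the gap, 0.1 kcal/mol, lies inside the margin.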